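`C1CC([CH2:2]/[CH:3]=[CH:10]\[CH:1]=[CH:11]/[CH:8]=[CH2:9])C1>>C1CC(/[CH:2]=[CH:3]/[CH:10]=[CH:1]\[CH:11]=[CH:8]/[CH3:9])C1`

`FC(F)(F)c1ccc([CH2:2]/[CH:3]=[CH:10]\[CH:1]=[CH:11]/[CH:8]=[CH2:9])cc1>>FC(F)(F)c1ccc(/[CH:2]=[CH:3]/[CH:10]=[CH:1]\[CH:11]=[CH:8]/[CH3:9])cc1`

The two reactions shown share their class: either one, taken from left to right as drawn, is a [1,7]-sigmatropic hydrogen shift.

The cyclobutyl member and the 4-(trifluoromethyl)phenyl member share the open chain of carbons C2, C3, C10, C1, C11, C8 and C9, and the hydrogen H2. On the left-hand side of each, the chain is a triene with C9 as its methylene end; C2 stands outside the three double bonds as a saturated carbon that bears H2. On the right-hand side of each, the chain is again a triene, now with C2 as one of its double-bond carbons, and C9 is a methyl end that bears the former H2. The right-hand side has the bond H2-C9, which forms; the bond H2-C2 is lost. C2-C3 rises to a double bond, as do C10-C1 and C11-C8. C3-C10 drops to a single bond, as do C1-C11 and C8-C9. The one group that is changed sits on C2, itself an atom whose bonds change, and it sits there on both sides. In the cyclobutyl member it is a four-membered carbocycle joined to C2 through one ring carbon. In the 4-(trifluoromethyl)phenyl member it is a benzene ring joined to C2 through one ring carbon, with the trifluoromethyl group para to that carbon, away from the atoms whose bonds change.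

Gas phase and electronic energy are common to the four reaction energies; for both members the reaction energy is taken between the reactant and the product, each at its lowest located minimum, right-hand side less left-hand side; the structures of reactants and products were optimised once, at B3LYP-D3(BJ)/def2-SVP, and both levels use them; a difference of 1.0 kcal/mol or less is too close to call; above that, the lower reaction energy is the more negative or less positive one.

The cyclobutyl member's reaction energy at B3LYP/def2-SVP amounts to -4.7 kcal/mol, the 4-(trifluoromethyl)phenyl member's to -8.7 kcal/mol, so that the 4-(trifluoromethyl)phenyl member lies 4.0 kcal/mol lower.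

The cyclobutyl member has a reaction energy of -3.4 kcal/mol at B3LYP-D3(BJ)/def2-SVP, the 4-(trifluoromethyl)phenyl member one of -7.7 kcal/mol; the 4-(trifluoromethyl)phenyl member's reaction energy is the lower of the two, by 4.3 kcal/mol.

The difference, the 4-(trifluoromethyl)phenyl member's reaction energy less the cyclobutyl member's, is what a formal exchange would cost or give: the 4-(trifluoromethyl)phenyl member's reaction forwards together with the cyclobutyl member's backwards.

As the level changes, the cyclobutyl member's reaction energy shifts by +1.3 kcal/mol, the 4-(trifluoromethyl)phenyl member's by +1.0 kcal/mol; that takes the difference from -4.0 kcal/mol to -4.3 kcal/mol: a change of 0.3 kcal/mol.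

Within the class (164 counted pairs from 66 reactions), the median sizes are 1.1 kcal/mol for the shift of a reaction energy and 0.3 kcal/mol for the change of a difference; in eight pairs out of ten the change stays at 0.7 kcal/mol or less; a lower member can be named at B3LYP/def2-SVP in 92 pairs: at B3LYP-D3(BJ)/def2-SVP the same member is lower in 82, the other in none, and the call is too close in 10; that count includes this pair.

In the case of one more pair from this class, the difference at B3LYP/def2-SVP is kept as the estimate at B3LYP-D3(BJ)/def2-SVP, with 0.7 kcal/mol either way covering eight cases out of ten; the ranking is kept in 82 of 92 ranked pairs; single reaction energies are shifted at least twice as much, 1.1 kcal/mol against 0.3 kcal/mol in the median; what is measured is the change of level, not the error of either level.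

This pair's own difference changes by 0.3 kcal/mol between the two settings, within the rule's 0.7 kcal/mol; the 4-(trifluoromethyl)phenyl member stays the lower member, at B3LYP/def2-SVP and at B3LYP-D3(BJ)/def2-SVP.

How often such an estimate holds was counted on some computed cases of the class; for further cases it may hold less often.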